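`CC(C)[C:6]([O:1][CH2:8][CH:2]=[CH2:5])=[S:3]>>CC(C)[C:6](=[O:1])[S:3][CH2:5][CH:2]=[CH2:8]`

`c1coc([C:6]([O:1][CH2:8][CH:2]=[CH2:5])=[S:3])n1>>c1coc([C:6](=[O:1])[S:3][CH2:5][CH:2]=[CH2:8])n1`

The pair shown is made of two reactions of a single class: from left to right as drawn, a [3,3] rearrangement of an O-allylic thiono compound to the S-allylic thiolo compound, drawn as one step each time.

The one change between the two structures lies on C6: the isopropyl member bears an isopropyl group there, and the oxazol-2-yl member bears an oxazol-2-yl group, a five-membered ring of three carbons, one oxygen and one nitrogen, bound to C6 through the ring carbon that stands between its oxygen and its nitrogen. The left-hand side of each reaction is an allyl compound in which C6 carries this group, S3 and O1, and O1 carries the three-carbon allyl chain through C8; the chain runs from C8 through C2 to the terminal carbon C5. The right-hand side of each reaction has the chain on S3, attached through C5. In both members the right-hand side has the new bond S3-C5, and O1-C8 is lost. C6-O1 rises to a double bond and S3-C6 drops to a single bond; in the chain, C8-C2 rises to a double bond and C2-C5 drops to a single bond. On both sides the changed group stands directly on C6, itself an atom with changing bonds, and one atom away from S3 and O1, whose bonds to the chain form and break.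

The reaction energies compared are electronic ones, for the gas phase; reaction energies are ranked with their signs, the more negative being the lower, and not ranked at 1.0 kcal/mol or less apart; right-hand side less left-hand side, taken between the reactant and the product, each at its lowest located minimum: that is either member's reaction energy; the structures of reactants and products were optimised once, at B3LYP-D3(BJ)/def2-SVP, and both levels use them. The isopropyl member's reaction energy at B3LYP-D3(BJ)/def2-SVP amounts to -12.3 kcal/mol, the oxazol-2-yl member's to -10.8 kcal/mol; the isopropyl member's reaction energy is the lower of the two, by 1.5 kcal/mol. The reaction energies at B3LYP-D3(BJ)/def2-TZVP are -14.9 kcal/mol (the isopropyl member) and -13.5 kcal/mol (the oxazol-2-yl member): a difference of 1.4 kcal/mol, and the isopropyl member lies lower. Subtracting the isopropyl member's reaction energy from the oxazol-2-yl member's gives the energy of a formal exchange: the oxazol-2-yl member's reaction forwards, the isopropyl member's backwards. The isopropyl member's reaction energy shifts by -2.6 kcal/mol between B3LYP-D3(BJ)/def2-SVP and B3LYP-D3(BJ)/def2-TZVP; the oxazol-2-yl member's shifts by -2.7 kcal/mol; the difference reads +1.5 kcal/mol at B3LYP-D3(BJ)/def2-SVP and +1.4 kcal/mol at B3LYP-D3(BJ)/def2-TZVP and so changes by 0.1 kcal/mol. In this class, where 143 pairs of 121 reactions are counted, 0.4 kcal/mol is the median size of a difference's change, 2.5 kcal/mol that of a reaction energy's shift; in eight pairs out of ten the change is 0.7 kcal/mol or less; a lower member can be named at B3LYP-D3(BJ)/def2-SVP in 64 pairs: at B3LYP-D3(BJ)/def2-TZVP the same member is lower in 52, the other in none, and the call is too close in 12; this pair was itself counted. If the pair is a new one of this class, carry the difference at B3LYP-D3(BJ)/def2-SVP over unchanged; eight times out of ten the difference at B3LYP-D3(BJ)/def2-TZVP lies within 0.7 kcal/mol of that; the ranking is kept in 52 of 64 ranked pairs; one reaction energy alone shifts by 2.5 kcal/mol in the median, at least double the 0.4 kcal/mol of a difference; whether either level is right in itself, these counts do not say. For this pair the rule is off by 0.1 kcal/mol, a miss within the 0.7 kcal/mol that covers eight pairs in ten; the isopropyl member stays the lower member, at B3LYP-D3(BJ)/def2-SVP and at B3LYP-D3(BJ)/def2-TZVP.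

How often such an estimate holds was counted on some computed cases of the class; for further cases it may hold less often.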